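In `C/[N:8]=[N+:5](/C)[O-:4]` the reacting atoms run in a chain: N8, N5, O4. A methyl group sits on N8 and a second methyl group sits on N5, which carries the formal positive charge, while O4 carries the formal negative charge and bears no group at all. In `[CH:7]#[C:2]OC` the reacting atoms are the two alkyne carbons: C2 bears the methoxy group and C7 bears a hydrogen.

Which ends can meet? The chain closes onto the alkyne through N8 and O4, and each of these can take either carbon. One way joins N8 to C7 and O4 to C2, placing the substituted carbon at oxygen: `C/[N:8]=[N+:5](/C)[O-:4].CO[C:2]#[CH:7]>>CO[C:2]1=[CH:7][N:8](C)[N:5](C)[O:4]1`. Its product is `CO[C:2]1=[CH:7][N:8](C)[N:5](C)[O:4]1`. The other way joins N8 to C2 and O4 to C7, placing the substituted carbon at nitrogen: `C/[N:8]=[N+:5](/C)[O-:4].CO[C:2]#[CH:7]>>CO[C:2]1=[CH:7][O:4][N:5](C)[N:8]1C`. Its product is `CO[C:2]1=[CH:7][O:4][N:5](C)[N:8]1C`. Both products hold a five-membered ring made of O4, N5, N8 and the two former alkyne carbons.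

What should the structures lead one to expect? The forecaster reasoned that O4 would be the nucleophilic end of the chain and N8 the electrophilic end. It reasoned that the methoxy group would make C7 the nucleophilic carbon and C2 the electrophilic one. The forecaster argued that the governing orbital interaction should pair N8 with C7 and O4 with C2. The forecaster thought that the methyl group on N8 would meet the bare carbon C7 in that pairing. It judged that the rival pairing would set the methylated nitrogen against the methoxy-bearing carbon and bring two nucleophilic atoms into one bond. The forecaster reasoned that a carbon flanked by two oxygens would already bring some stabilization at the transition state. The forecaster expected that the substituted carbon at oxygen path would have the lower barrier, and it guessed a size for the gap.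

What follows is electronic energy at ωB97M-V/def2-TZVP on geometries from B3LYP-D3(BJ)/def2-SVP in the gas phase wherever nothing else is named, with each barrier counted from the separated molecules. The blind forecast that the substituted carbon at oxygen path would have the lower barrier holds: the barrier in electronic energy above the separated molecules at ωB97M-V/def2-TZVP//B3LYP-D3(BJ)/def2-SVP in the gas phase on the substituted carbon at oxygen path, 26.6 kcal/mol, is lower than that on the substituted carbon at nitrogen path, 29.2 kcal/mol. As for the size of the separation, the blind forecast of 4.0 kcal/mol for the gap by which the substituted carbon at oxygen path would lie below the other, both barriers taken in electronic energy above the separated molecules at ωB97M-V/def2-TZVP//B3LYP-D3(BJ)/def2-SVP in the gas phase, came out 1.4 kcal/mol too large, which counts as a hit. In the calculation, the barrier in electronic energy above the separated molecules at ωB97M-V/def2-TZVP//B3LYP-D3(BJ)/def2-SVP in the gas phase of the substituted carbon at oxygen path lies 2.6 kcal/mol below that of the substituted carbon at nitrogen path, and the substituted carbon at oxygen path is favoured over the substituted carbon at nitrogen path, of the paths computed.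

What do the two transition states look like? In each, the reacting atoms form a ring of five atoms. Bond orders are Wiberg bond orders in the IAO basis, at B3LYP-D3(BJ)/def2-SVP. The optimised structure on the substituted carbon at oxygen path has N8-C7 at 2.06 Å and O4-C2 at 2.10 Å at the transition state of the substituted carbon at oxygen path. There, N8-C7 stands at 40% of its change in bond order, and O4-C2 stands at 32% of its change in bond order.

The rival structure on the substituted carbon at nitrogen path has N8-C2 at 2.13 Å and O4-C7 at 2.00 Å at the transition state of the substituted carbon at nitrogen path. Here, N8-C2 stands at 36% of its change in bond order, and O4-C7 stands at 38% of its change in bond order. Put side by side within this path, O4-C7 and N8-C2 are about equally far along at the transition state of the substituted carbon at nitrogen path. Across the pair of structures, the transition state is early in both paths.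

Now the two ring products. The reaction energy in electronic energy between the separate, relaxed molecules of the two sides at ωB97M-V/def2-TZVP//B3LYP-D3(BJ)/def2-SVP in the gas phase on the substituted carbon at nitrogen path, -38.3 kcal/mol, is higher than that on the substituted carbon at oxygen path, -42.0 kcal/mol.

One comparison remains, on the same two transition states: the barrier in electronic energy above the separated molecules at B3LYP-D3(BJ)/def2-SVP in the gas phase on the substituted carbon at oxygen path, 20.5 kcal/mol, is lower than that on the substituted carbon at nitrogen path, 22.6 kcal/mol.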